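Exam question: for the step `C[CH2:7]/[N:2]=[CH:9]/N.N[CH:8]=[CH2:5]>>C/[CH:7]=[N:2]\[CH:9](N)[CH:8](N)[CH3:5]`, how high is the barrier and what does the transition state look like?

On seeing the structures the forecaster pictured an ene-type group transfer through a cyclic transition state. Partner A is `C[CH2:7]/[N:2]=[CH:9]/N`, which bears N2, H7, C7 and C9, and partner B is `[CH2:5]=[CH:8]N`, which bears C5 and C8. Partner A carries a methyl group and H7 on C7, C7 is bonded to N2, and N2 is double-bonded to C9, which bears an amino group. Partner B has a double bond between C8, which bears an amino group, and the methylene end C5. As drawn, two bonds form, C5-H7 and C9-C8, and C7-H7 breaks. C7-N2 rises to a double bond, while C9-N2 and C8-C5 each drop to a single bond. The reacting atoms form a ring of six atoms at the transition state.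

The forecaster reasoned that the amino group on C8 made C5 the natural acceptor of a migrating proton. Protonation at C5 would leave iminium-like electrophilic character at C8. Removal of H7 from C7 would put aza-allyl anion character onto C9. The forecaster inferred that C9 would turn nucleophilic toward C8. To the forecaster the step was a proton transfer from a weakly acidic alkyl position to the enamine coupled with carbon-carbon bond formation. The forecaster expected a barrier in the range of thermal ene reactions between unactivated partners because the hydrogen on C7 was only weakly activated and a carbon-carbon pi bond and a strong carbon-hydrogen bond had to be disrupted. The forecaster pictured an unequal transition state with hydrogen transfer the further along of the two and the new carbon-carbon bond still open. The geometry as a whole should be central, roughly midway between reactants and product.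

Energies are given in electronic energy at ωB97M-V/def2-TZVP//B3LYP-D3(BJ)/def2-SVP in the gas phase, unless something else is named, and a barrier is counted from the separated molecules. A first estimate is a 35.5 kcal/mol barrier in electronic energy above the separated molecules at B3LYP-D3(BJ)/def2-SVP in the gas phase. Next comes a 45.7 kcal/mol barrier in electronic energy above the separated molecules at ωB97M-V/def2-TZVP//B3LYP-D3(BJ)/def2-SVP in the gas phase. The blind forecast of 35.0 kcal/mol for the barrier in electronic energy above the separated molecules at ωB97M-V/def2-TZVP//B3LYP-D3(BJ)/def2-SVP in the gas phase lies 10.7 kcal/mol under the calculated value.

The energy of the climb divides into three terms: the 49.7 kcal/mol of electronic energy to distort partner A, the 14.4 kcal/mol of electronic energy to distort partner B and the electronic interaction energy of -28.6 kcal/mol between them add up to the barrier of 35.5 kcal/mol in electronic energy above the separated molecules at B3LYP-D3(BJ)/def2-SVP in the gas phase. Between the frontier orbitals of the two partners, the gap from the HOMO of partner B to the LUMO of partner A at B3LYP-D3(BJ)/def2-SVP, 6.6 eV, is smaller than the gap from the HOMO of partner A to the LUMO of partner B at B3LYP-D3(BJ)/def2-SVP, 7.2 eV.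

The bond taking up the hydrogen shows a C5-H7 distance of 1.10 Å at the product end of the path and a C5-H7 distance of 1.26 Å at the transition state. The forecast of 1.30 Å for C5-H7 is 0.04 Å longer than the calculated value and counts as a hit. For the new carbon-carbon bond the calculation has a C9-C8 distance of 1.56 Å at the product end of the path and a C9-C8 distance of 2.40 Å at the transition state. The forecast of 2.30 Å for C9-C8 is 0.10 Å shorter than the calculated value and counts as a hit. The bond giving up the hydrogen has a C7-H7 distance of 1.11 Å at the reactant end of the path and a C7-H7 distance of 1.54 Å at the transition state.

The bond orders are of Wiberg's kind, in the IAO basis and the charges are IAO charges, at B3LYP-D3(BJ)/def2-SVP. The bonds of the heavy-atom frame carry a bond order of 1.37 for C7-N2 at the transition state, a bond order of 1.49 for C9-N2 and a bond order of 1.30 for C8-C5. How far has each forming or breaking bond come? C5-H7 has made 64% of its change in bond order, and C9-C8 has made 30% of its change in bond order. C7-H7 has made 67% of its change in bond order. On average the three forming and breaking bonds stand at 54% of their change in bond order. As to the position of the transition state on the path, the blind forecast that the transition state would be central holds: the transition state is central.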